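A: In `CO/[C:5](=[N:4]\C)[N-:6][N+:7]#[C:8]C1CCCC1>>CO[c:5]1[n:4](C)[c:8](C2CCCC2)[n:7][n:6]1`, one bond has to be made, C8-N4, and none is drawn as breaking.

B: What stands on the atoms involved?

A: C8 carries the cyclopentyl ring and is triply bonded to N7, which bears the formal positive charge. N4 carries the methyl group and is doubly bonded to C5. C5 also holds the methoxy group and N6, the atom with the formal negative charge.

B: So the chain N4, C5, N6, N7, C8 closes on itself. The drawn product holds a five-membered ring.

A: As drawn, from left to right, this step is a ring closure of an N-imidoyl nitrile imine to a 4H-1,2,4-triazole.

B: How close are the two ends at the transition state, and how much has the new bond formed there?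

A: A word on terms: by bond order is meant the Wiberg bond order in the IAO basis, by charge the IAO charge, at B3LYP-D3(BJ)/def2-SVP. The optimised structure has C8-N4 measuring 2.45 Å at the transition state, and the path ends with C8-N4 measuring 1.39 Å at the product end of the path. At the saddle point the calculation finds a bond order of 0.18 for C8-N4 at the transition state. C8-N4 stands at 12% of its change in bond order.

B: Where does that place the saddle point between reactant and product?

A: The saddle point is early.

B: C8-N7 is drawn as a triple bond in the reactant, C5-N4 as a double bond and N6-C5 as a single bond. What do these three look like at that point?

A: The saddle point has a bond order of 2.26 for C8-N7 at the transition state, a bond order of 1.62 for C5-N4 and a bond order of 1.17 for N6-C5.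

B: And the charges on the two atoms that close the ring?

A: The calculation has C8 with a charge of 0.07 e at the reactant end of the path and C8 with a charge of 0.15 e at the transition state. For the partner atom there is N4 with a charge of -0.43 e at the reactant end of the path and N4 with a charge of -0.41 e at the transition state.

B: Is there an intermediate on the way?

A: The path has a single stage. The saddle point has a single imaginary frequency of 222i cm-1.

B: How high is the climb?

A: The setting, unless another is named: free energy (low modes after Grimme, 1 atm), ωB97M-V/def2-TZVP//B3LYP-D3(BJ)/def2-SVP, the gas phase, with a barrier measured from the reactant at its lowest located minimum. Level after level on the same structures (the saddle point and the minima on both sides, from B3LYP-D3(BJ)/def2-SVP), the barrier in free energy (low modes after Grimme, 1 atm) above the reactant at its lowest located minimum in the gas phase reads 6.3 kcal/mol at B3LYP-D3(BJ)/def2-SVP, 6.3 kcal/mol at M06-2X/6-311+G(d,p), 6.3 kcal/mol at PBE0-D3(BJ)/def2-SVP, 5.5 kcal/mol at ωB97X-D/def2-TZVP and 4.5 kcal/mol at ωB97M-V/def2-TZVP.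

B: And with a solvent around the molecule?

A: Going from the gas phase to the SMD (solvation model based on density) continuum model of acetonitrile at B3LYP-D3(BJ)/def2-SVP, in electronic energy, moves the barrier, counted from the reactant at its lowest located minimum, by 0.3 kcal/mol: the two values count as about the same.

B: Where does the step end?

A: The closed ring comes with a reaction energy of -54.1 kcal/mol at ωB97M-V/def2-TZVP//B3LYP-D3(BJ)/def2-SVP in the gas phase, in free energy (low modes after Grimme, 1 atm), between the reactant and the product, each at its lowest located minimum.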